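Exam question: what does "the barrier" mean for the step `c1(ccccc1)Sc1ccc(cc1)N(C)C(C[N:9]1CCCCC1)=O.[CH3:2][Br:3]>>S(c1ccccc1)c1ccc(cc1)N(C)C(C[N+:9]1([CH3:2])CCCCC1)=O.[Br-:3]`?

The new bond N9-C2 forms and C2-Br3 breaks, and these two bonds are all that change. N9 is the ring nitrogen of the substrate, bonded to three carbons and uncharged as drawn. C2 is the methyl carbon of the bromomethane, bonded to Br3. In the product N9 bears four carbons and a formal positive charge, and Br3 stands alone as bromide with a formal negative charge. The rest of the substrate, with its amide group and the sulfur atom between two benzene rings, is the same on both sides. In kind, the step is a halide displacement at carbon by a tertiary amine.

How high does the saddle point between these two sides lie? In which kind of energy is that height given? From which zero is it counted?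

The answer needs a convention: gas-phase electronic energy is meant, measured from the separated molecules, save where noted. The source of the energies and geometries is a neural network potential, OrbMol v2. The saddle point carries a 17.3 kcal/mol barrier above the separate molecules, in electronic energy. The path was traced from one initial conformer.

The kind of energy comes next. Grimme's treatment of low modes gives each vibration an entropy between that of a harmonic oscillator and that of a free rotor, the softer the vibration the closer to the rotor, while zero-point energy and enthalpy stay harmonic. How far does the number move with the kind of energy? In free energy (1 atm, 298 K, low modes after Grimme), the barrier from the separated molecules is 15.0 kcal/mol higher than in electronic energy. The saddle point here carries a 32.3 kcal/mol barrier above the separated molecules, in free energy.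

From where is the barrier counted? For two partners there are two answers. The other zero gives a 23.7 kcal/mol barrier above the complex of the two partners, in electronic energy. Counting from the two partners' complex instead of the separate molecules puts 6.4 kcal/mol on the electronic barrier. The saddle point also carries a 25.4 kcal/mol barrier above the two partners' complex, in free energy. The potential mimics ωB97M-V/def2-TZVPD.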